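Let us put `[H]/N=[CH:8]/[C:4](C)(C)[C:5](=[O:1])[NH2:9]` on the board and start where the forecaster started. The forecaster pictured the amide nitrogen N9 reaching across to the imine carbon C8 within a four-membered array of atoms. It reasoned that a process of this four-centre kind should be costly. The forecaster thought that the lone pair on N9 would take something off the cost, since the attack on C8 could begin while the two old bonds were still short. Against that, the forecaster argued that the amide would resist giving up C5-N9. It also reasoned that the two methyl groups on C4 should stabilise the developing ketene and should ease the loss of C4-C8. Weighing these, the forecaster expected a barrier that would be high but still within reach of a thermal four-centre process.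

On the look of the saddle point, the forecaster reasoned that a climb in energy with two sigma bonds to be cleaved should put the transition state late. It expected C5-N9 to be well stretched there. It expected N9-C8 to be largely made, while that contact would still be longer than an ordinary single bond.

Now we read the drawing for ourselves. C4 carries two methyl groups, the imine carbon C8 and the carbonyl carbon C5. C5 carries O1 and the amino nitrogen N9. The products are `C[C:4](C)=[C:5]=[O:1]` and `[H]/N=[CH:8]/[NH2:9]`. To get there, N9-C8 forms, C4-C8 breaks and C5-N9 breaks. The atoms C8, C4, C5 and N9 make up the four-membered ring at the transition state, and O1 stands outside it.

We take the new bond to begin with. The optimised saddle point has an N9-C8 distance of 1.61 Å at the transition state, and the path ends with an N9-C8 distance of 1.37 Å at the product end of the path. On this length, the blind forecast of 1.70 Å for N9-C8 at the transition state came out 0.09 Å too long, which counts as a hit.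

Then the amide bond. It starts from a C5-N9 distance of 1.35 Å at the reactant end of the path, and the calculation finds a C5-N9 distance of 1.55 Å at the transition state. The forecast of 1.95 Å for C5-N9 came out 0.40 Å too long.

The third bond of the ring goes from a C4-C8 distance of 1.52 Å at the reactant end of the path to a C4-C8 distance of 1.88 Å at the transition state.

How far along is each of them? A word on conventions: bond orders are Wiberg bond orders in the IAO basis and charges are IAO charges, at B3LYP-D3(BJ)/def2-SVP. In those terms, N9-C8 stands at 60% of its change in bond order at the transition state, while C4-C8 stands at 43% of its change in bond order. For the amide bond, C5-N9 stands at 39% of its change in bond order. We also note that on average the three forming and breaking bonds stand at 47% of their change in bond order. As to where the saddle point lies, the blind forecast that the transition state would be late does not hold: the saddle point is central.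

What remains is the height of the climb. Before we write an energy on the board: energies are given in electronic energy at ωB97M-V/def2-TZVP//B3LYP-D3(BJ)/def2-SVP in the gas phase, unless something else is named, and a barrier is counted from the minimum at the reactant end of the path. For this fragmentation we arrive at a barrier in electronic energy above the minimum at the reactant end of the path at ωB97M-V/def2-TZVP//B3LYP-D3(BJ)/def2-SVP in the gas phase that comes to 75.7 kcal/mol. Set against that figure, the blind forecast of 48.0 kcal/mol for the barrier in electronic energy above the minimum at the reactant end of the path at ωB97M-V/def2-TZVP//B3LYP-D3(BJ)/def2-SVP in the gas phase came out 27.7 kcal/mol too low.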